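Start with what sits on the reacting atoms, and read it straight off the drawing: `CC(=O)OC[C:6]#[N+:3][N-:1][C:9](C)=[O:5]>>CC(=O)OC[c:6]1[o:5][c:9](C)[n:1][n:3]1`. The step drawn here, read from left to right, is a ring closure of an N-acyl nitrile imine to a 1,3,4-oxadiazole. What stands on C6? A methylene group, and that methylene group carries the single-bonded oxygen of an acetate ester. What stands on C9? A methyl group and O5, a carbonyl oxygen: C9 is the carbonyl carbon of an acetyl group. Between these two carbons you find the two nitrogens. N3 bears the formal positive charge and is joined to C6 by a triple bond; N1 bears the formal negative charge and is bonded to C9. You can read the reacting atoms as one row along the chain: C6, N3, N1, C9, O5. How many molecules take part? One: there is no partner here, and the two ends of that row meet each other. The acetate ester and the methyl group stand outside the row, and no bond inside them changes. Now, which bonds do change? C6-O5 forms, a new bond between the carbon of the triple bond and the carbonyl oxygen. C6-N3 drops to a double bond. C9-O5 drops to a single bond. N1-C9 rises to a double bond. No bond breaks. What is new on the right? A five-membered ring, with O5 now bonded to both carbons and the formal charges gone; C6 bears its methylene group with the ester, and C9 bears its methyl group. Counted from the reactant at its lowest located minimum: electronic energies, gas phase, geometries from B3LYP-D3(BJ)/def2-SVP throughout. -3.1 kcal/mol: by so much this step's barrier moves from M06-2X/def2-TZVP, 7.2 kcal/mol, to ωB97M-V/def2-TZVP, 4.1 kcal/mol. Over 97 steps of the class, computed alike, that change has a median of -3.2 kcal/mol; its middle eight tenths run from -3.4 kcal/mol to -3.1 kcal/mol: this step lies at the upper edge of that span. What to allow for on a next step of this class computed alike: 0.2 kcal/mol around the barrier at M06-2X/def2-TZVP with the class's median added, as in eight of ten or more of these steps. This step's own sum, 4.0 kcal/mol, misses its barrier at ωB97M-V/def2-TZVP by 0.1 kcal/mol: within the allowance; without the median added the miss is 3.1 kcal/mol; this step is itself among the 97 steps counted.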